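`C/[N+:1]([CH2-:9])=[CH:7]\c1ccc(F)cc1.CS[C:3]#[CH:4]`

The question is what happens to the barrier and the transition state of a five-membered ring closure when the group on C7 is changed from 4-fluorophenyl to acetyl.

The 4-fluorophenyl member is drawn as `C/[N+:1]([CH2-:9])=[CH:7]\c1ccc(F)cc1.CS[C:3]#[CH:4]>>CS[C:3]1=[CH:4][C@H:7](c2ccc(F)cc2)[N:1](C)[CH2:9]1`, and the acetyl member as `C/[N+:1]([CH2-:9])=[CH:7]\[C:6](C)=O.CS[C:3]#[CH:4]>>CS[C:3]1=[CH:4][C@H:7]([C:6](C)=O)[N:1](C)[CH2:9]1`. In both, N1 carries a methyl group and a formal positive charge, and it stands between C7 and C9. C9 is a methylene end with a formal negative charge. On the other partner, C3 carries the methylthio group and C4 carries a hydrogen. The group that varies sits directly on C7, an atom that gains a bond. Two bonds form, C7-C4 and C9-C3, the double bond N1-C7 becomes a single bond, and the triple bond C3-C4 of the drawing becomes a double bond in the ring.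

The forecaster reasoned that the sulfur lone pair would polarize the alkyne, with C4 as the electron-rich end and C3 as the electron-poor end. It thought that C9 would act as the nucleophilic end of the ylide. The forecaster judged that an acetyl group would draw density from C7 and pair it well with C4. It expected the 4-fluorophenyl ring to withdraw only weakly and to set up no clean pairing. The forecaster concluded that this matched polarization would outweigh the extra conjugative stabilization of the acetyl-bearing ylide. The acetyl member would then have the lower barrier, and the forecaster guessed a definite gap between the two.

Unless something else is named, barriers are counted from the separated molecules and given in electronic energy, in the gas phase, at ωB97M-V/def2-TZVP//B3LYP-D3(BJ)/def2-SVP. On the direction of the effect, the blind forecast that the acetyl member would have the lower barrier does not hold: the barrier in electronic energy above the separated molecules at ωB97M-V/def2-TZVP//B3LYP-D3(BJ)/def2-SVP in the gas phase for the 4-fluorophenyl member, -4.9 kcal/mol, is lower than that for the acetyl member, 1.4 kcal/mol. The blind forecast of 2.0 kcal/mol for the gap by which the acetyl member would lie below the other, both barriers taken in electronic energy above the separated molecules at ωB97M-V/def2-TZVP//B3LYP-D3(BJ)/def2-SVP in the gas phase, came out 8.3 kcal/mol too large. Going from one member to the other, the barrier in electronic energy above the separated molecules at ωB97M-V/def2-TZVP//B3LYP-D3(BJ)/def2-SVP in the gas phase of the 4-fluorophenyl member lies 6.3 kcal/mol below that of the acetyl member.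

The two transition states come next, bond by bond, and the bond orders are of Wiberg's kind, in the IAO basis, at B3LYP-D3(BJ)/def2-SVP. The bond to ask about at the changed atom is C7-C4. The share of its change in bond order that C7-C4 has made at the transition state of the 4-fluorophenyl member, 17%, is smaller than that at the transition state of the acetyl member, 23%. The partner bond at the methylene end is C9-C3, and the share of its change in bond order that C9-C3 has made at the transition state of the acetyl member, 23%, is larger than that at the transition state of the 4-fluorophenyl member, 15%. Over the pair, the mean share of their change in bond order that the two forming bonds have made at the transition state of the acetyl member, 23%, is larger than that at the transition state of the 4-fluorophenyl member, 16%. Inside one member the two can be compared as well: C7-C4 and C9-C3 are about equally far along at the transition state of the acetyl member. How evenly the two bonds change is a matter of synchronicity, and the synchronicity at the transition state of the 4-fluorophenyl member, 0.93, is smaller than that at the transition state of the acetyl member, 0.99. Placed along the path, the transition state is early in both members.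

At the end of the step stands the ring, and the reaction energy in electronic energy between the separate, relaxed molecules of the two sides at ωB97M-V/def2-TZVP//B3LYP-D3(BJ)/def2-SVP in the gas phase for the 4-fluorophenyl member, -92.1 kcal/mol, is lower than that for the acetyl member, -77.8 kcal/mol. Beside the first pair of barriers stands a second, and the barrier in electronic energy above the separated molecules at B3LYP-D3(BJ)/def2-SVP in the gas phase for the acetyl member, -1.3 kcal/mol, is higher than that for the 4-fluorophenyl member, -6.3 kcal/mol.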